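Start with the drawing: `[CH2:8]=[N+:3]=[N-:9].c1coc([C:6]#[CH:1])n1>>c1coc([C:6]2=[CH:1][CH2:8][N:3]=[N:9]2)n1`. On the diazo side, C8 is a bare methylene end with two hydrogens, N3 is the middle nitrogen and N9 the end nitrogen. On the alkyne, C1 carries a single hydrogen, while C6 carries the oxazole ring, joined through the ring carbon that lies between oxygen and nitrogen. C8-C1 and N9-C6 are the new bonds, so a five-membered ring closes. C8-N3 drops to a single bond, and C1-C6 goes from triple in the drawing to double in the product.

As drawn, from left to right, this step is a 1,3-dipolar cycloaddition of a diazo compound to an alkyne.

The forecaster reasoned that the oxazole ring would withdraw electrons from the triple bond. It thought that this should narrow the orbital gap to the diazo partner and give a barrier below that of a bare alkyne. The forecaster reasoned that a triple bond and the cumulated bonds of the diazo unit would be traded for two new single bonds. It expected the ring to keep one carbon-carbon double bond in conjugation with the oxazole. It concluded that the step should run downhill, and that an alkyne should give up more energy here than an alkene.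

From here on, energies are given in electronic energy at ωB97M-V/def2-TZVP//B3LYP-D3(BJ)/def2-SVP in the gas phase and a barrier is counted from the separated molecules, unless something else is named. The calculation puts the saddle point at a 14.3 kcal/mol barrier above the separated molecules, in electronic energy at ωB97M-V/def2-TZVP//B3LYP-D3(BJ)/def2-SVP in the gas phase. The blind forecast of 13.0 kcal/mol for the barrier in electronic energy above the separated molecules at ωB97M-V/def2-TZVP//B3LYP-D3(BJ)/def2-SVP in the gas phase was 1.3 kcal/mol too low, which counts as a hit.

That figure is only one way of quoting the climb. Zero-point energy brings a 15.7 kcal/mol barrier above the separated molecules, in electronic energy with zero-point energy at ωB97M-V/def2-TZVP//B3LYP-D3(BJ)/def2-SVP in the gas phase. Enthalpy gives a 15.0 kcal/mol barrier above the separated molecules, in enthalpy at ωB97M-V/def2-TZVP//B3LYP-D3(BJ)/def2-SVP in the gas phase. The step then shows a 26.1 kcal/mol barrier above the separated molecules, in free energy (harmonic, 1 atm) at ωB97M-V/def2-TZVP//B3LYP-D3(BJ)/def2-SVP in the gas phase. Treating the low modes after Grimme gives a 27.0 kcal/mol barrier above the separated molecules, in free energy (low modes after Grimme, 1 atm) at ωB97M-V/def2-TZVP//B3LYP-D3(BJ)/def2-SVP in the gas phase.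

The standard state of a free energy for dissolved molecules is the reference concentration at which each species is counted, conventionally a molar one, and for a gas it is a reference pressure. On the molar standard state, the harmonic treatment gives a 24.2 kcal/mol barrier above the separated molecules, in free energy (harmonic, 1 M) at ωB97M-V/def2-TZVP//B3LYP-D3(BJ)/def2-SVP in the gas phase. The low-mode treatment there gives a 25.1 kcal/mol barrier above the separated molecules, in free energy (low modes after Grimme, 1 M) at ωB97M-V/def2-TZVP//B3LYP-D3(BJ)/def2-SVP in the gas phase.

Now keep the structures and change the method. On the geometries optimised at B3LYP-D3(BJ)/def2-SVP, the saddle point's and those of the minima on both sides, the barrier in electronic energy above the separated molecules in the gas phase comes to 10.7 kcal/mol at B3LYP-D3(BJ)/def2-SVP, 8.9 kcal/mol at B3LYP-D3(BJ)/6-31G(d), 13.6 kcal/mol at ωB97X-D/def2-SVP and 14.3 kcal/mol at ωB97M-V/def2-TZVP. Set beside the method that made the geometries, from B3LYP-D3(BJ)/def2-SVP to B3LYP-D3(BJ)/6-31G(d)//B3LYP-D3(BJ)/def2-SVP the barrier, counted from the separated molecules, falls by 1.8 kcal/mol; both barriers are in electronic energy in the gas phase. Likewise, from B3LYP-D3(BJ)/def2-SVP to ωB97X-D/def2-SVP//B3LYP-D3(BJ)/def2-SVP the barrier, counted from the separated molecules, rises by 2.9 kcal/mol; both barriers are in electronic energy in the gas phase.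

That leaves where the step leads. The path has a reaction energy that comes to -57.4 kcal/mol between the minima at the two ends of the path, in electronic energy at ωB97M-V/def2-TZVP//B3LYP-D3(BJ)/def2-SVP in the gas phase. The geometry method gives a reaction energy that comes to -53.9 kcal/mol between the minima at the two ends of the path, in electronic energy at B3LYP-D3(BJ)/def2-SVP in the gas phase. The step also has a reaction energy that comes to -59.9 kcal/mol between the separate, relaxed molecules of the two sides, in electronic energy at ωB97M-V/def2-TZVP//B3LYP-D3(BJ)/def2-SVP in the gas phase. The blind forecast of -47.0 kcal/mol for the reaction energy in electronic energy between the separate, relaxed molecules of the two sides at ωB97M-V/def2-TZVP//B3LYP-D3(BJ)/def2-SVP in the gas phase was 12.9 kcal/mol too high.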